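The one bond that has to break in `CC(C)(C)[C@@:9]1(C)[CH:5]=[CH:6][C:3]1=O>>CC(C)(C)/[C:9](C)=[CH:5]/[CH:6]=[C:3]=O` is C3-C9, and between atoms not yet bonded none has to form. As drawn, from left to right, this step is an electrocyclic ring opening of a cyclobutenone to a vinylketene. The reactant `CC(C)(C)[C@@:9]1(C)[CH:5]=[CH:6][C:3]1=O` is a four-membered ring of C3, C6, C5 and C9, with the carbonyl oxygen on C3 and a tert-butyl and a methyl group on C9. In the product `C/[C:9](=[CH:5]\[CH:6]=[C:3]=O)C(C)(C)C` the same four carbons stand in an open chain from C9 to C3, and the oxygen stays on C3. As drawn, C5-C9 rises to a double bond, as does C3-C6, and C6-C5 drops to a single bond.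

The saddle point and the minima on both sides were optimised at B3LYP-D3(BJ)/def2-SVP, and every other level in this discussion is a single point on those geometries. How high is the barrier of this step at the geometry's own level, how far does the number differ at the others, and what sign does the reaction energy take at each? The level here is B3LYP-D3(BJ)/def2-SVP in the gas phase and the kind of energy electronic energy, save where another is named; a barrier is measured from the reactant at its lowest located minimum. The calculation gives a barrier of 28.2 kcal/mol in electronic energy above the reactant at its lowest located minimum at B3LYP-D3(BJ)/def2-SVP in the gas phase. For the step as a whole it finds a reaction energy of -5.0 kcal/mol in electronic energy between the reactant and the product, each at its lowest located minimum at B3LYP-D3(BJ)/def2-SVP in the gas phase.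

What does a change of basis set alone do to these numbers? With the functional of the geometry's level retained, the calculation on the same geometries yields a barrier of 28.0 kcal/mol in electronic energy above the reactant at its lowest located minimum at B3LYP-D3(BJ)/6-31G(d)//B3LYP-D3(BJ)/def2-SVP in the gas phase. The same level has a reaction energy of -3.9 kcal/mol in electronic energy between the reactant and the product, each at its lowest located minimum at B3LYP-D3(BJ)/6-31G(d)//B3LYP-D3(BJ)/def2-SVP in the gas phase. In electronic energy in the gas phase, the change from B3LYP-D3(BJ)/def2-SVP to B3LYP-D3(BJ)/6-31G(d)//B3LYP-D3(BJ)/def2-SVP moves the barrier, counted from the reactant at its lowest located minimum, by 0.2 kcal/mol, which counts as about the same.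

What of a change of functional on that same basis set? The next level comes to a barrier of 32.0 kcal/mol in electronic energy above the reactant at its lowest located minimum at M06-2X/6-31G(d)//B3LYP-D3(BJ)/def2-SVP in the gas phase. Here the step shows a reaction energy of -1.5 kcal/mol in electronic energy between the reactant and the product, each at its lowest located minimum at M06-2X/6-31G(d)//B3LYP-D3(BJ)/def2-SVP in the gas phase. In electronic energy in the gas phase, the change from B3LYP-D3(BJ)/def2-SVP to M06-2X/6-31G(d)//B3LYP-D3(BJ)/def2-SVP raises the barrier, counted from the reactant at its lowest located minimum, by 3.8 kcal/mol.

Back on the basis set of the geometry's own level, a third functional brings a barrier of 31.1 kcal/mol in electronic energy above the reactant at its lowest located minimum at PBE0-D3(BJ)/def2-SVP//B3LYP-D3(BJ)/def2-SVP in the gas phase. Here the step has a reaction energy of -0.5 kcal/mol in electronic energy between the reactant and the product, each at its lowest located minimum at PBE0-D3(BJ)/def2-SVP//B3LYP-D3(BJ)/def2-SVP in the gas phase. In electronic energy in the gas phase, the change from B3LYP-D3(BJ)/def2-SVP to PBE0-D3(BJ)/def2-SVP//B3LYP-D3(BJ)/def2-SVP raises the barrier, counted from the reactant at its lowest located minimum, by 2.9 kcal/mol. A fourth functional on that basis set arrives at a barrier of 33.6 kcal/mol in electronic energy above the reactant at its lowest located minimum at ωB97X-D/def2-SVP//B3LYP-D3(BJ)/def2-SVP in the gas phase. The step then stands at a reaction energy of 0.3 kcal/mol in electronic energy between the reactant and the product, each at its lowest located minimum at ωB97X-D/def2-SVP//B3LYP-D3(BJ)/def2-SVP in the gas phase. In electronic energy in the gas phase, the change from B3LYP-D3(BJ)/def2-SVP to ωB97X-D/def2-SVP//B3LYP-D3(BJ)/def2-SVP raises the barrier, counted from the reactant at its lowest located minimum, by 5.4 kcal/mol.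

The final level brings a new functional and a new basis set at once, with a barrier of 31.7 kcal/mol in electronic energy above the reactant at its lowest located minimum at ωB97M-V/def2-TZVP//B3LYP-D3(BJ)/def2-SVP in the gas phase. For this level the step shows a reaction energy of -2.1 kcal/mol in electronic energy between the reactant and the product, each at its lowest located minimum at ωB97M-V/def2-TZVP//B3LYP-D3(BJ)/def2-SVP in the gas phase. In electronic energy in the gas phase, the change from B3LYP-D3(BJ)/def2-SVP to ωB97M-V/def2-TZVP//B3LYP-D3(BJ)/def2-SVP raises the barrier, counted from the reactant at its lowest located minimum, by 3.5 kcal/mol.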